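Start with what the drawing of `C[C:6](/[N:3]=[C:1](/N)O)=[CH2:5]` shows. C1 carries an amino group and a hydroxyl group and is double-bonded to N3. N3 is joined by a single bond to C6, and C6 carries a methyl group and a double bond to the terminal methylene carbon C5. The reacting atoms are thus a chain of four, C1, N3, C6 and C5, with two double bonds separated by one single bond.

The product is `C[C:6]1=[N:3][C:1](N)(O)[CH2:5]1`. To get there, C1-C5 forms. C6-C5 drops to a single bond, C6-N3 rises to a double bond, and C1-N3 drops to a single bond. The amino group, the hydroxyl group and the methyl group stay where they were, so C1 ends up bonded to four partners. At the saddle point the reacting atoms form a ring of four atoms.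

The saddle point and the minima on both sides of it were optimised at B3LYP-D3(BJ)/def2-SVP in the gas phase. The other two levels are single points on those geometries. As a bench chemist I usually see one barrier quoted at one level, and here I can ask something plainer. How high is the climb for this ring closure? How much does the number move when the level is changed while the geometries are kept? And does the cost of the whole step move as well?

A word on the convention comes before any energy: unless something else is named, an energy here is an electronic energy at B3LYP-D3(BJ)/def2-SVP in the gas phase, and a barrier is counted from the minimum at the reactant end of the path.

The shifts come before the barriers. Taking away the dispersion term and keeping the basis set, the calculation gives this result: set against B3LYP-D3(BJ)/def2-SVP, B3LYP/def2-SVP//B3LYP-D3(BJ)/def2-SVP moves the barrier, counted from the minimum at the reactant end of the path, by 0.1 kcal/mol, which counts as about the same, both in electronic energy in the gas phase. Going on to the other level, the calculation finds that, set against B3LYP-D3(BJ)/def2-SVP, M06-2X/def2-TZVP//B3LYP-D3(BJ)/def2-SVP moves the barrier, counted from the minimum at the reactant end of the path, by 0.7 kcal/mol, which counts as about the same, both in electronic energy in the gas phase.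

Now the barriers themselves, in the same order of levels. The calculation finds that, on the geometries optimised at B3LYP-D3(BJ)/def2-SVP, the saddle point's and those of the minima on both sides, the barrier in electronic energy above the minimum at the reactant end of the path in the gas phase comes to 48.7 kcal/mol at B3LYP-D3(BJ)/def2-SVP, 48.6 kcal/mol at B3LYP/def2-SVP and 49.4 kcal/mol at M06-2X/def2-TZVP.

The reaction energies remain. At the geometry's own level the calculation gives a reaction energy in electronic energy between the minima at the two ends of the path at B3LYP-D3(BJ)/def2-SVP in the gas phase that comes to 23.7 kcal/mol. Next the calculation gives a reaction energy in electronic energy between the minima at the two ends of the path at B3LYP/def2-SVP//B3LYP-D3(BJ)/def2-SVP in the gas phase that comes to 23.3 kcal/mol. For the remaining level the calculation gives a reaction energy in electronic energy between the minima at the two ends of the path at M06-2X/def2-TZVP//B3LYP-D3(BJ)/def2-SVP in the gas phase that comes to 19.6 kcal/mol.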